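How do the two ketenes in `C[C:6](Cl)=[C:3]=O.COC(C)=[C:5]=[O:4]>>CO/C(C)=[C:5]1/[C@:6](C)(Cl)[C:3](=O)[O:4]1` join up, and how high is the barrier on the way?

Start with the bonds that have to change. C6-C5 forms, a new bond between two carbons, and C3-O4 forms, a new bond between a carbon and an oxygen. C6-C3 drops to a single bond, and C5-O4 drops to a single bond.

Now look at where these atoms sit. In `C[C:6](Cl)=[C:3]=O`, C6 carries a methyl group and a chlorine and is doubly bonded to C3, and C3 is doubly bonded in turn to an oxygen. That oxygen is not one of the atoms that gain a bond: it stays on C3 as a carbonyl oxygen. In `COC(C)=[C:5]=[O:4]`, C5 stands between O4 and a carbon bearing a methoxy group and a methyl group, with a double bond on each side. Each molecule brings two cumulated double bonds and gives up one of them: the carbon-carbon one in the first molecule, the carbon-oxygen one in the second.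

The product `CO/C(C)=[C:5]1\[O:4][C:3](=O)[C@@:6]1(C)Cl` holds a four-membered ring of three carbons and one oxygen. Going round it, C5 is bonded to C6, C6 to C3, C3 to O4 and O4 to C5. C6 becomes a stereocentre, with methyl, chlorine, C3 and C5 as its four substituents. The carbon with the methoxy and methyl groups stays doubly bonded to C5, outside the ring. C3 with its carbonyl oxygen and O4 make up an ester group inside the ring. The four changes belong to the same step, and the height of its saddle point is the next question.

No structure was relaxed in a solvent: each number there rests on single points at the gas-phase geometries and is set against the gas phase; energies are electronic, at B3LYP-D3(BJ)/def2-SVP, the barrier counted from the complex of the two partners; 0.5 kcal/mol or less counts as about the same. The calculation gives this step a barrier of 19.7 kcal/mol in the gas phase. In the conductor-like model acetonitrile lowers the barrier by 1.7 kcal/mol and toluene lowers it by 0.8 kcal/mol. The chlorine stays on C6 from the start of the step to its end. In SMD acetonitrile lowers the barrier by 1.1 kcal/mol and toluene lowers it by 0.3 kcal/mol: the second counts as about the same as in the gas phase. The methoxy group stays on the carbon outside the ring. Between the conductor-like model and SMD the barrier differs most for acetonitrile: by 0.6 kcal/mol, SMD's being the higher. By charge is meant the IAO charge. The labelled atoms are C6 and C3 of the chlorine-bearing molecule and C5 and O4 of the methoxy-bearing molecule; at them C6-C5 and C3-O4 form, and C6-C3 and C5-O4 each drop to a single bond. Signs aside, the labelled atoms bear about as much charge at the transition state as at the reactant end of the path. Of every 100 steps computed alike whose labelled atoms bear about as much charge, signs aside, at the transition state, acetonitrile in the conductor-like model lowers the barrier in 51, leaves it about the same in 33 and raises it in 16: this step is one of the 51 with the lower barrier; in SMD acetonitrile lowers this step's barrier.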